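What the forecaster could see was the pair of drawn structures, the list of bonds that change, and the level and medium of the calculation. What it could not see was any geometry, any energy, or any other number. The reactant `O[C:3]1=[CH:9]O[CH2:5][CH2:2][NH:8]1` is a six-membered ring that holds one oxygen and one nitrogen atom and carries a hydroxyl group on C3. In labelled form the step reads `O[C:3]1=[CH:9]O[CH2:5][CH2:2][NH:8]1>>O/[C:3]([C@@H:9]1O[CH2:5]1)=[NH+:8]/[CH2-:2]`. The methylene carbon C5 is bonded to the ring oxygen and to C2. In the product `[CH2-:2]/[NH+:8]=[C:3](/O)[C@H:9]1[CH2:5]O1` the bond C5-C2 is broken and C5-C9 is a new bond, so C5, C9 and the oxygen between them make up a three-membered ring. C2 stays on N8 as a terminal methylene group with a formal negative charge, and N8 bears the formal positive charge.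

The forecaster reasoned that C5 would have to move as a neutral alkyl fragment with no cationic or radical centre to receive it. It reasoned that an ordinary carbon-carbon single bond would have to be given up, and that the bond made in return would close a small ring at a carbon that should lose its conjugation. The forecaster judged that the negative charge on C2 would find support only in the neighbouring positive nitrogen, and that separating charge should be costly without a surrounding medium. The forecaster concluded that the product should lie well above the reactant and that the barrier should be very large. A transition state of a step with such a profile was expected to look like the product, that is, to be late. The forecaster pictured C5 bridging the two carbon atoms, with the breaking bond expected to be already long and the forming bond expected to be fairly short. Of the two distances, the breaking one was guessed to be slightly the longer.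

The geometry comes first. On the shape of the reaction path, the path has a single stage, and the saddle point has a single imaginary frequency of 662i cm-1. The new ring bond appears there as C5-C9 at 1.87 Å at the transition state, against C5-C9 at 1.48 Å at the product end of the path. The blind forecast of 2.05 Å for C5-C9 at the transition state was 0.18 Å too long. The bond that opens the six-membered ring starts as C5-C2 at 1.54 Å at the reactant end of the path, and the optimised saddle point has C5-C2 at 2.60 Å at the transition state. For this second distance, the forecast of 2.15 Å for C5-C2 was 0.45 Å too short.

Distances alone leave open how much bonding remains, and a convention is needed for that: by bond order is meant the Wiberg bond order in the IAO basis, by charge the IAO charge, at B3LYP-D3(BJ)/def2-SVP. The calculation finds C5-C9 with a bond order of 0.51 at the transition state and C5-C2 with a bond order of 0.37. Two of the neighbouring bonds that change only in order stand as C2-N8 with a bond order of 1.27 and C3-C9 with a bond order of 1.35. In the drawing, C3-C9 goes from double to single and C3-N8 from single to double, while C2-N8 is single on both sides and changes only in its computed order. Expressed as progress, C5-C9 has made 52% of its change in bond order, while C5-C2 has made 65% of its change in bond order. The charge on the carbon left behind can be followed as well: C2 with a charge of -0.15 e at the reactant end of the path compares with C2 with a charge of -0.33 e at the transition state. As a summary of the two bonds, on average the two forming and breaking bonds stand at 59% of their change in bond order. Regarding the place of the saddle point along the path, the blind forecast that the transition state would be late does not hold: the transition state is central.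

There remain the energies, for which the convention is as follows: barriers are counted from the minimum at the reactant end of the path; unless something else is named they are given in electronic energy, in the gas phase, at M06-2X/def2-TZVP//B3LYP-D3(BJ)/def2-SVP. The two ends of the path are separated by a 59.0 kcal/mol reaction energy in electronic energy between the minima at the two ends of the path at M06-2X/def2-TZVP//B3LYP-D3(BJ)/def2-SVP in the gas phase. For the height of the saddle point two further levels are available, one giving an 86.8 kcal/mol barrier in electronic energy above the minimum at the reactant end of the path at B3LYP-D3(BJ)/def2-SVP in the gas phase. Another gives a 91.8 kcal/mol barrier in electronic energy above the minimum at the reactant end of the path at ωB97M-V/def2-TZVP//B3LYP-D3(BJ)/def2-SVP in the gas phase. The reference value for this step is a 90.1 kcal/mol barrier in electronic energy above the minimum at the reactant end of the path at M06-2X/def2-TZVP//B3LYP-D3(BJ)/def2-SVP in the gas phase. The blind forecast of 68.0 kcal/mol for the barrier in electronic energy above the minimum at the reactant end of the path at M06-2X/def2-TZVP//B3LYP-D3(BJ)/def2-SVP in the gas phase was 22.1 kcal/mol too low.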